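How does this reaction run, and how high is its barrier: `C[C:6](=O)[NH2:7].C/[N:9]=[CH:1]\N>>C[N:9]([CH:1](N)[C:6](C)=O)[NH2:7]`?

Let us begin with the atoms that react and the groups around them. C6 carries a methyl group and a carbonyl oxygen, and it is bonded to N7, an amino nitrogen with two hydrogens. N9 carries a methyl group and is double-bonded to C1; C1 carries a hydrogen and a second amino group. Partner A is `C[C:6]([NH2:7])=O`, which bears C6 and N7, and partner B is `C/[N:9]=[CH:1]\N`, which bears C1 and N9.

Now compare the two sides of the drawing. C1-C6 forms, N9-N7 forms, C6-N7 breaks, and C1-N9 drops to a single bond. In the product, C1 and N9 are still joined, with C6 on C1 and N7 on N9.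

Does this happen in a single event, or is there an intermediate between the two sides? The path runs in one stage. At the saddle point the reacting atoms form a ring of four atoms, and the optimised structure has 1.80 Å for C1-C6 and 1.89 Å for N9-N7 and 1.58 Å for C6-N7 at the transition state. Its motion across the pass appears as a single imaginary frequency of 719i cm-1. At the ends of the path the calculation has C6-N7 at 1.35 Å at the reactant end of the path, C1-C6 at 1.55 Å at the product end of the path and N9-N7 at 1.40 Å.

How far has each bond travelled at the saddle point? By bond order is meant the Wiberg bond order in the IAO basis, by charge the IAO charge, at B3LYP-D3(BJ)/def2-SVP. C1-C6 stands at 65% of its change in bond order at the transition state, and N9-N7 stands at 49% of its change in bond order. For the bond that breaks, C6-N7 stands at 40% of its change in bond order. As for the sequence, along the path C6-N7 lags behind C1-C6. Where does the saddle point lie between the two ends? The transition state is central, and on average the three forming and breaking bonds stand at 51% of their change in bond order at the transition state.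

Which partner's filled orbital sits closer to the other's empty one? The gap from the HOMO of partner B to the LUMO of partner A at B3LYP-D3(BJ)/def2-SVP, 7.1 eV, is smaller than the gap from the HOMO of partner A to the LUMO of partner B at B3LYP-D3(BJ)/def2-SVP, 7.7 eV. The reacting nitrogen of partner B shows -0.36 e on N9 at the reactant end of the path and -0.14 e on N9 at the transition state.

How high is the climb? The level is ωB97M-V/def2-TZVP//B3LYP-D3(BJ)/def2-SVP in the gas phase and the energies are given in electronic energy, unless something else is named; a barrier is counted from the separated molecules. On the geometries optimised at B3LYP-D3(BJ)/def2-SVP, the saddle point's and those of the minima on both sides, the barrier in electronic energy above the separated molecules in the gas phase comes to 87.0 kcal/mol at B3LYP-D3(BJ)/def2-SVP, 94.5 kcal/mol at M06-2X/def2-TZVP and 92.8 kcal/mol at ωB97M-V/def2-TZVP.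

And what does it cost, in electronic energy, to bend each partner into shape? The 42.2 kcal/mol of electronic energy to distort partner A, the 32.9 kcal/mol of electronic energy to distort partner B and the electronic interaction energy of 11.9 kcal/mol between them add up to the barrier of 87.0 kcal/mol in electronic energy above the separated molecules at B3LYP-D3(BJ)/def2-SVP in the gas phase.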